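`CS[C:8](=[S:4])[O:7][CH2:1][CH2:6]CC#N>>CS[C:8]([SH:4])=[O:7].N#CC[CH:6]=[CH2:1]`

`CS[C:8](=[S:4])[O:7][CH2:1][CH2:6]c1cccc(C#N)c1>>CS[C:8]([SH:4])=[O:7].N#Cc1cccc([CH:6]=[CH2:1])c1`

The two reactions drawn here belong to one class: read from left to right, each is a Chugaev elimination.

The single change between the two structures is the group on C6: the cyanomethyl member has a cyanomethyl group there, the 3-cyanophenyl member a 3-cyanophenyl group. Each starting molecule is a xanthate. C8 is the central carbon of that unit: it bears a methylthio group, a double bond to S4 and a single bond to O7. From O7 the chain runs to the methylene carbon C1 and on to C6, which holds H6, a second hydrogen and the varied group. In both members H6-S4 forms, H6-C6 breaks and C1-O7 breaks. C6-C1 rises to a double bond, O7-C8 rises to a double bond, and C8-S4 drops to a single bond. The reacting atoms H6, S4, C8, O7, C1 and C6 form a ring of six atoms at the transition state. The varied group sits directly on C6, one of those reacting atoms. In the cyanomethyl member, a methylene carbon stands between C6 and the cyano group. In the 3-cyanophenyl member, C6 is bonded straight to a benzene ring, and the cyano group stands on that ring meta to the carbon bonded to C6. One product is common to both members: `CS[C:8](=[O:7])[SH:4]`, with O7 double-bonded to C8 and the former H6 on S4. The other is an alkene with its double bond between C6 and C1, still bearing the varied group on C6: `C=CCC#N` from the cyanomethyl member and `C=Cc1cccc(C#N)c1` from the 3-cyanophenyl member.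

The barriers are given in electronic energy, all of them at B3LYP-D3(BJ)/def2-SVP; two barriers that lie 1.0 kcal/mol or less apart count as too close to call; a barrier means, for both members, the height above the reactant at its lowest located minimum; no structure is optimised anew in the solvent model: the geometries are the gas-phase ones.

For the cyanomethyl member the barrier in the gas phase is 41.0 kcal/mol, for the 3-cyanophenyl member it is 39.2 kcal/mol; the gap is 1.8 kcal/mol, and the lower barrier is the 3-cyanophenyl member's.

The cyanomethyl member's barrier stands at 40.4 kcal/mol and the 3-cyanophenyl member's at 38.5 kcal/mol in a conductor-like polarizable continuum model of toluene; the 3-cyanophenyl member's is the lower by 1.9 kcal/mol.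

Going from the gas phase to the conductor-like model of toluene, the barrier of the cyanomethyl member moves by -0.6 kcal/mol, that of the 3-cyanophenyl member by -0.7 kcal/mol; the 3-cyanophenyl member's barrier less the cyanomethyl member's makes a gap of -1.8 kcal/mol before the change and of -1.9 kcal/mol after, a move of 0.1 kcal/mol.

Taking the counted pairs of the class together, 117 pairs of 137 reactions, the sizes of the moves have these medians: 0.8 kcal/mol for a barrier, 0.3 kcal/mol for a gap; for eight of ten gaps the move is 0.7 kcal/mol or less; where the gap is called in the gas phase, in 85 pairs, the order holds in the conductor-like model of toluene in 78, turns in none and is too close to call in 7; this pair is among those counted.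

Where a further pair of the class comes in, the estimate of the gap in the conductor-like model of toluene is the gap in the gas phase, to within 0.7 kcal/mol in eight cases of ten; a single barrier is another matter: its median move, 0.8 kcal/mol, is at least twice the gap's, 0.3 kcal/mol; what is counted is what the change of medium does to a pair's gap, not the error of the continuum model.

With 0.1 kcal/mol, the move of this pair's gap lies within the allowance of 0.7 kcal/mol; the 3-cyanophenyl member has the lower barrier in the gas phase and in the conductor-like model of toluene alike: the order holds.

How often such an estimate holds was counted on some computed cases of the class; for further cases it may hold less often.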